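Start with the drawing on the board and read it with me: `COc1ccc([C:7](=[O:2])/[CH:5]=[CH:6]\[O:4][C:9](C)=O)cc1>>COc1ccc(/[C:7]([O:2][C:9](C)=O)=[CH:5]/[CH:6]=[O:4])cc1`. What sits on the reacting atoms? C7 carries a benzene ring with a methoxy group on it, and C7 is also the carbonyl carbon that holds O2. Next to it stands C5, joined by a double bond to C6, and C6 holds O4. On O4 sits the acyl group, with C9 as its carbonyl carbon and a methyl group on C9. So you have two oxygens, O2 and O4, at the two ends of a three-carbon chain, and C9 is bonded to one of them.

What has to change? O2-C9 forms and O4-C9 breaks. In the same step, C7-C5 rises to a double bond, C6-O4 rises to a double bond, O2-C7 drops to a single bond and C5-C6 drops to a single bond. As drawn, from left to right, this step is a 1,5-shift of an acyl group between the two oxygens of an enol ester of a 1,3-dicarbonyl compound.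

You find the saddle point and the minima on both sides optimised at B3LYP-D3(BJ)/def2-SVP, in gas phase; every other level here is a single point on those geometries. Two questions are open. How high is the barrier of this step? And what becomes of that number at M06-2X/6-311+G(d,p) and at ωB97X-D/def2-SVP? Unless something else is named, an energy here is an electronic energy at B3LYP-D3(BJ)/def2-SVP in the gas phase, and a barrier is counted from the reactant at its lowest located minimum.

Take each level in turn, starting from the geometry's own. In the calculation, going from B3LYP-D3(BJ)/def2-SVP to M06-2X/6-311+G(d,p)//B3LYP-D3(BJ)/def2-SVP, in electronic energy in the gas phase, raises the barrier, counted from the reactant at its lowest located minimum, by 5.1 kcal/mol. Next comes the remaining level: going from B3LYP-D3(BJ)/def2-SVP to ωB97X-D/def2-SVP//B3LYP-D3(BJ)/def2-SVP, in electronic energy in the gas phase, raises the barrier, counted from the reactant at its lowest located minimum, by 3.6 kcal/mol.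

And the barriers themselves? For this one saddle point, the barrier in electronic energy above the reactant at its lowest located minimum in the gas phase, always with the saddle point and the minima on both sides as optimised at B3LYP-D3(BJ)/def2-SVP, comes to 12.8 kcal/mol at B3LYP-D3(BJ)/def2-SVP, 17.9 kcal/mol at M06-2X/6-311+G(d,p) and 16.4 kcal/mol at ωB97X-D/def2-SVP.

Now the two ends of the step. What separates them? The calculation arrives at a 0.8 kcal/mol reaction energy in electronic energy between the separate, relaxed molecules of the two sides at B3LYP-D3(BJ)/def2-SVP in the gas phase. Beside it stands a 2.6 kcal/mol reaction energy in electronic energy between the separate, relaxed molecules of the two sides at M06-2X/6-311+G(d,p)//B3LYP-D3(BJ)/def2-SVP in the gas phase. The last entry is a 2.3 kcal/mol reaction energy in electronic energy between the separate, relaxed molecules of the two sides at ωB97X-D/def2-SVP//B3LYP-D3(BJ)/def2-SVP in the gas phase.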